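`CC[c:1]1o[cH:4][cH:2][cH:5]1.COC(=O)[CH:3]=[O:9]`

Two new bonds have to be made here: C1-C3 forms and C4-O9 forms. Nothing is broken outright. C1 is the furan carbon that carries the ethyl group in `CC[c:1]1o[cH:4][cH:2][cH:5]1`, and C4 is the unsubstituted carbon on the other side of the ring oxygen. C3 and O9 are the aldehyde carbon and oxygen of `COC(=O)[CH:3]=[O:9]`, with the methyl ester group next to C3. As the aldehyde adds across the furan, C1-C5 drops to a single bond, C2-C4 drops to a single bond, C3-O9 drops to a single bond, and C5-C2 rises to a double bond. The product is the bicyclic acetal `CC[C@@]12C=C[C@@H](O[C@H]1C(=O)OC)O2`. At the saddle point the reacting atoms form a ring of six atoms, in the endo arrangement, with the ester carbonyl group s-trans to the reacting C3-O9 double bond.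

What I want to know as a synthetic chemist is plain. How high is the barrier for this addition? Does the product lie below or above the starting materials? And how does each answer depend on the level chosen for the energy?

A word on conventions comes before any energy: unless something else is named, an energy here is an electronic energy at B3LYP-D3(BJ)/def2-SVP in the gas phase, and a barrier is counted from the separated molecules. The saddle point and the minima on both sides were optimised at B3LYP-D3(BJ)/def2-SVP; every other level is a single point on those structures.

With the geometry's own level the calculation finds a barrier of 14.1 kcal/mol in electronic energy above the separated molecules at B3LYP-D3(BJ)/def2-SVP in the gas phase. Beside it stands a reaction energy of -0.6 kcal/mol in electronic energy between the separate, relaxed molecules of the two sides at B3LYP-D3(BJ)/def2-SVP in the gas phase.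

Next comes the same functional name with the other basis set. There the computed result is a barrier of 18.0 kcal/mol in electronic energy above the separated molecules at B3LYP-D3(BJ)/def2-TZVP//B3LYP-D3(BJ)/def2-SVP in the gas phase. As for the shift, set against B3LYP-D3(BJ)/def2-SVP, B3LYP-D3(BJ)/def2-TZVP//B3LYP-D3(BJ)/def2-SVP raises the barrier, counted from the separated molecules, by 3.9 kcal/mol, both in electronic energy in the gas phase. For the product side this level has a reaction energy of 4.3 kcal/mol in electronic energy between the separate, relaxed molecules of the two sides at B3LYP-D3(BJ)/def2-TZVP//B3LYP-D3(BJ)/def2-SVP in the gas phase.

The remaining level changes both names. It yields a barrier of 13.0 kcal/mol in electronic energy above the separated molecules at M06-2X/6-31G(d)//B3LYP-D3(BJ)/def2-SVP in the gas phase, along with a reaction energy of -7.7 kcal/mol in electronic energy between the separate, relaxed molecules of the two sides at M06-2X/6-31G(d)//B3LYP-D3(BJ)/def2-SVP in the gas phase. Set against B3LYP-D3(BJ)/def2-SVP, M06-2X/6-31G(d)//B3LYP-D3(BJ)/def2-SVP lowers the barrier, counted from the separated molecules, by 1.1 kcal/mol, both in electronic energy in the gas phase. Outside that comparison, ωB97M-V/def2-TZVP, which benchmarks usually find more accurate, gives this step a reaction energy of -5.0 kcal/mol on the same geometries. In electronic energy the step is therefore downhill, not uphill.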